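How do I read this step from its structures, and what should I allow for on its barrier?

Start with the groups around the reacting atoms in the drawing: `C[C:6]1=[CH:9][C@@H:4]2[C:1](=O)[O:2][C@H:10]1[CH:3]=[C:5]2c1ncco1>>C[c:6]1[cH:9][cH:4][c:5](-c2ncco2)[cH:3][cH:10]1.O=[C:1]=[O:2]`. As drawn, from left to right, this step is a retro-Diels-Alder loss of carbon dioxide from the bicyclic adduct of a 2-pyrone and an alkyne.

The reactant has two bridgehead carbons, C4 and C10, and each bears one hydrogen. Three bridges of two atoms join them. The lactone bridge runs from C4 through C1 and O2 to C10; C1 carries the carbonyl oxygen, and O2 is the ring oxygen of the ester group. Another bridge is made of C9 and C6, drawn with a double bond between them. C9 is attached to C4 and C6 to C10, and C6 bears the methyl group. The remaining bridge is made of C5 and C3, again drawn with a double bond between them. C5 is attached to C4 and C3 to C10, and C5 bears an oxazole ring, joined through the carbon between its nitrogen and its oxygen. The oxazole ring therefore stands next to C4, and the methyl group stands next to C10.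

Two bonds break: C4-C1 and C10-O2. O2-C1 rises to a double bond, and C1 leaves with O2 and the carbonyl oxygen as carbon dioxide. The other product holds a new benzene ring made of C4, C9, C6, C10, C3 and C5, with the methyl group on C6 para to the oxazole ring on C5.

Geometries from B3LYP-D3(BJ)/def2-SVP; on them electronic energies in the gas phase, barriers from the reactant at its lowest located minimum. At B3LYP-D3(BJ)/def2-SVP this step's barrier is 15.6 kcal/mol, at B3LYP-D3(BJ)/def2-TZVP 13.9 kcal/mol: a move by -1.7 kcal/mol. Over 357 steps of the class, computed alike, that change has a median of -1.6 kcal/mol; its middle eight tenths run from -2.0 kcal/mol to -1.3 kcal/mol: this step lies inside that span. The barrier at B3LYP-D3(BJ)/def2-TZVP of a next step computed alike is estimated by its barrier at B3LYP-D3(BJ)/def2-SVP with the class's median added, give or take 0.4 kcal/mol: eight of ten or more of the counted steps lay inside. This step's own barriers, 15.6 kcal/mol at B3LYP-D3(BJ)/def2-SVP and 13.9 kcal/mol at B3LYP-D3(BJ)/def2-TZVP, differ by 1.7 kcal/mol; once the median is added the distance is 0.1 kcal/mol (the sum: 14.0 kcal/mol): within the allowance. This step is itself among the 357 steps counted.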